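The question is how high the barrier of the step `C/[CH:9]=[CH:8]/[CH:5]=[CH2:3].Fc1cccc(C[CH:7]=[O:2])c1>>C[C@H:9]1[CH:8]=[CH:5][CH2:3][C@H:7](Cc2cccc(F)c2)[O:2]1` comes out at each level of theory when the structures stay those optimised at B3LYP-D3(BJ)/def2-SVP.

At the saddle point the bonds change in a ring of six reacting atoms, which runs C3, C5, C8, C9, O2, C7 and back to C3, and the transition state is exo. The step drawn here, read from left to right, is a hetero-Diels-Alder reaction of a diene with a heterodienophile. The diene `[CH2:3]=[CH:5]/[CH:8]=[CH:9]/C` supplies the four carbons C3, C5, C8 and C9, with a methyl group on C9 and a methylene end at C3. The aldehyde `[O:2]=[CH:7]Cc1cccc(F)c1` supplies C7 and O2, and C7 carries a methylene group bonded to a fluorophenyl ring. Two bonds form, C3-C7 and C9-O2, and they close the six-membered ring of the product `C[C@H:9]1[CH:8]=[CH:5][CH2:3][C@H:7](Cc2cccc(F)c2)[O:2]1`. In that ring C5-C8 rises to a double bond, while C3-C5 and C8-C9 drop to a single bond. C7-O2 drops to a single bond as well.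

The saddle point and the minima on both sides were optimised at B3LYP-D3(BJ)/def2-SVP; every other level here is a single point on those structures. What does each level give for the barrier and the reaction energy, and how far does each barrier stand from that of the optimisation level?

To begin, the level is B3LYP-D3(BJ)/def2-SVP in the gas phase, the energies are given in electronic energy and a barrier is counted from the separated molecules, unless something else is named. The calculation finds a barrier that comes to 15.3 kcal/mol above the separated molecules, in electronic energy at B3LYP-D3(BJ)/def2-SVP in the gas phase. Across the whole step lies a reaction energy of -28.2 kcal/mol between the separate, relaxed molecules of the two sides, in electronic energy at B3LYP-D3(BJ)/def2-SVP in the gas phase.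

The first single point is B3LYP/6-31G(d). Here the step shows a barrier that comes to 25.5 kcal/mol above the separated molecules, in electronic energy at B3LYP/6-31G(d)//B3LYP-D3(BJ)/def2-SVP in the gas phase. For the two sides it returns a reaction energy of -20.2 kcal/mol between the separate, relaxed molecules of the two sides, in electronic energy at B3LYP/6-31G(d)//B3LYP-D3(BJ)/def2-SVP in the gas phase. Set against B3LYP-D3(BJ)/def2-SVP, B3LYP/6-31G(d)//B3LYP-D3(BJ)/def2-SVP raises the barrier, counted from the separated molecules, by 10.2 kcal/mol; both barriers are in electronic energy in the gas phase.

The second single point is M06-2X/def2-TZVP. Here the step shows a barrier that comes to 21.7 kcal/mol above the separated molecules, in electronic energy at M06-2X/def2-TZVP//B3LYP-D3(BJ)/def2-SVP in the gas phase. For the two sides it returns a reaction energy of -28.8 kcal/mol between the separate, relaxed molecules of the two sides, in electronic energy at M06-2X/def2-TZVP//B3LYP-D3(BJ)/def2-SVP in the gas phase. Set against B3LYP-D3(BJ)/def2-SVP, M06-2X/def2-TZVP//B3LYP-D3(BJ)/def2-SVP raises the barrier, counted from the separated molecules, by 6.4 kcal/mol; both barriers are in electronic energy in the gas phase.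

The third single point is ωB97X-D/def2-SVP. Here the step shows a barrier that comes to 18.5 kcal/mol above the separated molecules, in electronic energy at ωB97X-D/def2-SVP//B3LYP-D3(BJ)/def2-SVP in the gas phase. For the two sides it returns a reaction energy of -34.0 kcal/mol between the separate, relaxed molecules of the two sides, in electronic energy at ωB97X-D/def2-SVP//B3LYP-D3(BJ)/def2-SVP in the gas phase. Set against B3LYP-D3(BJ)/def2-SVP, ωB97X-D/def2-SVP//B3LYP-D3(BJ)/def2-SVP raises the barrier, counted from the separated molecules, by 3.2 kcal/mol; both barriers are in electronic energy in the gas phase.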